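Bonds to make and break, straight from the drawing: `[N-:5]=[N+:7]=[O:1].C[C:6]#[C:9]c1ccoc1>>C[c:6]1[o:1][n:7][n:5][c:9]1-c1ccoc1`. The step drawn here, read from left to right, is a 1,3-dipolar cycloaddition of nitrous oxide to an alkyne.

O1-C6 and N5-C9 are the two bonds that form, and no atom leaves either partner. Nitrous oxide is a chain of three atoms: O1 at one end, N5 with the formal minus charge at the other, and N7 with the formal plus charge in the middle. Both ends take a new partner from the alkyne, and N7 takes none. The alkyne has no hydrogen on either triple-bonded carbon. C6, the partner of O1, carries a methyl group; C9, the partner of N5, carries a furan ring, bonded through a ring carbon. O1-N7 is drawn double in nitrous oxide and drops to a single bond in the product. C6-C9 is the triple bond of the alkyne and drops to a double bond in the product. The product is a neutral five-membered ring running C6, O1, N7, N5, C9 and back to C6, with the formal charges gone.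

Every barrier is taken from the separated molecules; nothing was optimised in a solvent model: the gas-phase geometries are kept, and the energy in such a model is computed on them as they are; barriers are told in electronic energy, at B3LYP-D3(BJ)/def2-SVP. In a conductor-like polarizable continuum model of acetonitrile this step's barrier is 25.6 kcal/mol; in the SMD (solvation model based on density) continuum model of acetonitrile it is 24.7 kcal/mol, and the shift is -0.9 kcal/mol. Looking at all 99 counted steps of this class, the shifts centre on a median of -1.1 kcal/mol, with eight of ten inside -1.2 kcal/mol to -0.7 kcal/mol; this step, itself counted, lies within that span. Should a further step of the class come up, take 1.1 kcal/mol off its barrier in the conductor-like model of acetonitrile to estimate the one in the SMD model of acetonitrile; that estimate has a margin of 0.4 kcal/mol (so far does the span reach from its median); such a margin leaves each model's own error aside. This step's barrier by the rule is 25.6 kcal/mol less 1.1 kcal/mol, which is 24.5 kcal/mol; the calculation in the SMD model of acetonitrile gives 24.7 kcal/mol; the gap, 0.2 kcal/mol, lies inside the margin; without the 1.1 kcal/mol of the rule the gap is 0.9 kcal/mol.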